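`COC(=O)C[N+:1](=[CH2:3])[O-:8].N#CC[C:4]#[CH:5]`

The question is what happens to the barrier of a nitrone-alkyne cycloaddition when the group on C4 of the alkyne changes from cyanomethyl to difluoromethyl.

The cyanomethyl member is drawn as `COC(=O)C[N+:1](=[CH2:3])[O-:8].N#CC[C:4]#[CH:5]>>COC(=O)C[N:1]1[CH2:3][C:4](CC#N)=[CH:5][O:8]1`. In the nitrone `[CH2:3]=[N+:1]([O-:8])CC(=O)OC`, N1 carries O8, the methylene end C3 and a carbon that bears the ester group. In the alkyne `[CH:5]#[C:4]CC#N`, C4 carries the cyanomethyl group and C5 is the terminal carbon. The difluoromethyl member keeps the nitrone and uses the alkyne `[CH:5]#[C:4]C(F)F`, with the difluoromethyl group on C4. The one change therefore sits on C4, an atom that gains a bond, and it is attached there through a saturated carbon. C3-C4 forms and O8-C5 forms, so a ring of five atoms closes through N1, C3, C4, C5 and O8, while C3-N1 drops to a single bond and C4-C5 drops from a triple to a double bond. The ester group stays outside the new ring in both members.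

From these structures the forecaster reasoned that the nitrone would be the electron-rich partner and that anything pulling electron density out of the triple bond should activate the alkyne. Both groups were thought to act inductively through the saturated carbon on C4. The forecaster judged that two fluorines on one carbon would withdraw more strongly than a single cyano group through a methylene. It expected the difluoromethyl alkyne to be the better acceptor for the nitrone. The forecaster expected the difluoromethyl member to have the lower barrier, and it guessed how wide the gap would be.

Unless something else is named, barriers are counted from the separated molecules and given in electronic energy, in the gas phase, at ωB97M-V/def2-TZVP//B3LYP-D3(BJ)/def2-SVP. On the order of the two members, the blind forecast that the difluoromethyl member would have the lower barrier holds: the barrier in electronic energy above the separated molecules at ωB97M-V/def2-TZVP//B3LYP-D3(BJ)/def2-SVP in the gas phase for the cyanomethyl member, 9.3 kcal/mol, is higher than that for the difluoromethyl member, 7.5 kcal/mol. As for the size of the difference, the blind forecast of 1.2 kcal/mol for the gap by which the difluoromethyl member would lie below the other, both barriers taken in electronic energy above the separated molecules at ωB97M-V/def2-TZVP//B3LYP-D3(BJ)/def2-SVP in the gas phase, came out 0.6 kcal/mol too small, which counts as a hit. In the calculation, the barrier in electronic energy above the separated molecules at ωB97M-V/def2-TZVP//B3LYP-D3(BJ)/def2-SVP in the gas phase of the cyanomethyl member lies 1.8 kcal/mol above that of the difluoromethyl member.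

Next come the transition states, where the reacting atoms form a ring of five atoms in both members. For the charges and the progress of the bonds, by bond order is meant the Wiberg bond order in the IAO basis, by charge the IAO charge, at B3LYP-D3(BJ)/def2-SVP. The group stands on C4. The bond to ask about next is C3-C4. The optimised saddle points show a C3-C4 distance of 2.24 Å at the transition state of the cyanomethyl member and a C3-C4 distance of 2.27 Å at the transition state of the difluoromethyl member. Then comes the other new bond, O8-C5, along with the nitrone atoms: the two members are about the same in the O8-C5 distance, the charge on C3 and the charge on O8, all at the transition state.

The alkyne carbons are where the two members part. The charge on C4 at the transition state of the cyanomethyl member, -0.09 e, is more positive than that at the transition state of the difluoromethyl member, -0.15 e. On the terminal carbon, the charge on C5 at the transition state of the difluoromethyl member, -0.12 e, is more positive than that at the transition state of the cyanomethyl member, -0.15 e.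

How evenly do the two new bonds form? C3-C4 and O8-C5 are about equally far along at the transition state of the difluoromethyl member, and C3-C4 and O8-C5 are about equally far along at the transition state of the cyanomethyl member. As for the position on the path, the transition state is early in both members.

The step ends in the ring as drawn, and the reaction energy in electronic energy between the separate, relaxed molecules of the two sides at ωB97M-V/def2-TZVP//B3LYP-D3(BJ)/def2-SVP in the gas phase for the cyanomethyl member, -56.7 kcal/mol, is higher than that for the difluoromethyl member, -59.2 kcal/mol. Finally, the barrier in electronic energy above the separated molecules at B3LYP-D3(BJ)/def2-SVP in the gas phase for the difluoromethyl member, 2.4 kcal/mol, and that for the cyanomethyl member, 3.3 kcal/mol, are about the same.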